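The forecaster thought of two ketenes on seeing this drawing: `BrC=[C:3]=[O:6].C[C:1](F)=[C:7]=O>>C[C@@:1]1(F)/[C:3](=C\Br)[O:6][C:7]1=O`. As drawn, from left to right, this step is a [2+2] cycloaddition of two ketenes to a 4-alkylidene beta-lactone (the diketene type). Partner A is `[O:6]=[C:3]=CBr`, which bears C3 and O6, and partner B is `C[C:1](F)=[C:7]=O`, which bears C1 and C7. Now read the drawing with me. C1 bonds to C3, and O6 closes onto C7. C1-C7 drops to a single bond, and so does C3-O6. The drawn product holds a four-membered ring, and the bromine stands on one carbon of an exocyclic double bond.

Which bond comes in front? The forecaster reasoned that the central carbon of a ketene was electrophilic and that its terminal carbon and oxygen were nucleophilic. It reasoned that the methyl group and the fluorine made C1 a good nucleophile, and that the bromine made C3 a better electrophile. The forecaster expected C1-C3 to stand close to a stretched single bond, and it expected C7-O6 to stay long. It thought the closure of O6 onto C7 would lag because the oxygen had to swing in on the other central carbon.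

And the height of the climb? The forecaster reasoned that the two cumulenes had to twist out of conjugation and that a ring had to be built. It thought the halogens on both partners would make the pair more reactive than unsubstituted ketenes. The barrier from the complex of the two would come from that balance, in the forecaster's view.

And the look of the transition state? The forecaster expected an exothermic step to a real lactone, and it concluded that the transition state would be central. It pictured the carbon-carbon bond well advanced and the carbon-oxygen bond hardly begun at that point.

Now to the calculation. What length do you find for C1-C3? The optimised structure has a C1-C3 distance of 1.99 Å at the transition state, against a C1-C3 distance of 1.52 Å at the product end of the path. The blind forecast of 2.02 Å for C1-C3 at the transition state came out 0.03 Å too long, which counts as a hit. Then the carbon-oxygen bond: the calculation shows a C7-O6 distance of 2.40 Å, against a C7-O6 distance of 1.40 Å at the product end of the path. The blind forecast of 2.40 Å for C7-O6 at the transition state came out exactly right, which counts as a hit.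

What bonding stands behind those lengths? The bond orders are of Wiberg's kind, in the IAO basis and the charges are IAO charges, at B3LYP-D3(BJ)/def2-SVP. Here you have a C1-C3 bond order of 0.39 at the transition state and a C7-O6 bond order of 0.11. The two ketene bonds on their way to single bonds carry a C1-C7 bond order of 1.27 and a C3-O6 bond order of 1.63. C1-C3 has covered 41% of the way to its product bond order, and C7-O6 has covered 11% of the way to its product bond order. On average the two forming bonds stand at 26% of their change in bond order. The blind forecast that the transition state would be central does not hold: this is an early transition state. The path has a single stage, and along the path C1-C3 changes before C7-O6.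

How much charge has crossed between the molecules? Partner A has taken up 0.34 e of charge at the transition state, and partner B has given up 0.34 e of charge at the transition state. Which frontier pairing is the narrower one? The gap from the HOMO of partner B to the LUMO of partner A at B3LYP-D3(BJ)/def2-SVP, 3.9 eV, is smaller than the gap from the HOMO of partner A to the LUMO of partner B at B3LYP-D3(BJ)/def2-SVP, 4.6 eV.

Now the energies. Barriers are counted from the complex of the two partners; unless something else is named they are given in electronic energy, in the gas phase, at ωB97M-V/def2-TZVP//B3LYP-D3(BJ)/def2-SVP. What does it cost to bend the two ketenes into shape? The electronic distortion energy of partner A at B3LYP-D3(BJ)/def2-SVP in the gas phase, 17.8 kcal/mol, is larger than that of partner B, 11.1 kcal/mol. Against that bill the calculation sets an electronic interaction energy of -17.0 kcal/mol between the two distorted partners at the transition state at B3LYP-D3(BJ)/def2-SVP in the gas phase. The whole step ends with a reaction energy of -41.0 kcal/mol in electronic energy between the minima at the two ends of the path at ωB97M-V/def2-TZVP//B3LYP-D3(BJ)/def2-SVP in the gas phase. And the climb itself? The barrier in electronic energy above the complex of the two partners in the gas phase, always with the saddle point and the minima on both sides as optimised at B3LYP-D3(BJ)/def2-SVP, comes to 16.4 kcal/mol at B3LYP-D3(BJ)/def2-SVP, 15.5 kcal/mol at M06-2X/6-31G(d), 18.5 kcal/mol at M06-2X/def2-TZVP, 19.4 kcal/mol at ωB97X-D/def2-TZVP and 17.6 kcal/mol at ωB97M-V/def2-TZVP. The blind forecast of 24.0 kcal/mol for the barrier in electronic energy above the complex of the two partners at ωB97M-V/def2-TZVP//B3LYP-D3(BJ)/def2-SVP in the gas phase came out 6.4 kcal/mol too high.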